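The bonds to account for in `O1C(=O)/C(C(c2ccccc2)=C1[C:2](=O)[O-:5])=C\c1ccccc1.[CH2:4]([Br:7])C=C>>C1(/C(C(=O)OC=1[C:2]([O:5][CH2:4]C=C)=O)=C/c1ccccc1)c1ccccc1.[Br-:7]` are O5-C4, which forms, and C4-Br7, which breaks. In kind, the step is a displacement of halide from an alkyl halide by a carboxylate.

Now the groups around those atoms. O5 is one of the two oxygens on the carboxylate carbon C2, and as drawn it bears the formal negative charge. The substrate holds a ring of five atoms, one of them oxygen, and that ring bears the carboxylate. A phenyl group stands on the ring carbon next to the one bearing the carboxylate, and a second phenyl group stands on the outer carbon of an exocyclic double bond. On the other partner, C4 is a methylene carbon that carries Br7 and a vinyl group. In the product, C4 carries O5 in place of Br7. The formal negative charge stands on O5 in the reactants and on Br7 in the products.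

What do O5-C4 and C4-Br7 look like at the saddle point, and how high is the step?

The allyl bromide shows a C4-Br7 distance of 1.98 Å at the start of the path. The saddle point shows lengths of 2.04 Å for O5-C4 and 2.50 Å for C4-Br7 at the saddle point. The neutral molecule on the right shows O5-C4 measuring 1.45 Å at the product end.

To put the two bonds on a common scale: Wiberg bond orders and charges are those of GFN2-xTB. The saddle point carries a bond order of 0.31 for O5-C4 in the transition structure and a bond order of 0.46 for C4-Br7. What of C2-O5, the bond from the carboxylate carbon to the attacking oxygen? It is drawn single on both sides. The optimised structure has a bond order of 1.37 for C2-O5.

Which partner hands charge to the other? The substrate has given up charge at the transition state, and the allyl bromide has taken up charge at the transition state.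

That leaves the height of the step. For the energy, gas-phase electronic energy is meant, measured from the complex of the two partners, if nothing else is said. OrbMol v2 (a neural network potential) yielded both energies and geometries. The computation yields a barrier of 15.2 kcal/mol. One initial conformer lies behind the barrier. The potential stands in for ωB97M-V/def2-TZVPD.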